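`C[C:1](=[S:9])[O:6][c:2]1cccc(-c2ccc(F)cc2)c1`

Bonds to be made and broken, C2-S9 and C2-O6: where do you find them in `C[C:1](=[S:9])[O:6][c:2]1cccc(-c2ccc(F)cc2)c1>>C[C:1]([S:9][c:2]1cccc(-c2ccc(F)cc2)c1)=[O:6]`? The step drawn here, read from left to right, is a 1,3 shift of an aryl group from oxygen to sulfur in O-aryl thiono compounds.

Start with the left side. What is this molecule? It is a thiono ester: C1 carries a methyl group, a double bond to S9 and a single bond to O6, and O6 links C1 to the ring carbon C2. And the right side? You now have a thioester: C1 carries a methyl group, a double bond to O6 and a single bond to S9, and S9 links C1 to C2.

Now read across the arrow. You find C2-S9 on the product side and nowhere on the reactant side: it is the new bond. C2-O6 stands on the reactant side and is lost on the product side. What happens at C1? O6-C1 rises to a double bond, and C1-S9 drops to a single bond.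

What sits at the reacting atoms? C2 is a benzene ring carbon with no hydrogen, bonded to two ring carbons that each carry a hydrogen. S9 has C1 as its only neighbour on the left and both C1 and C2 on the right; O6 has both C1 and C2 on the left and C1 as its only neighbour on the right. The ring of C2 has one further substituent, meta to C2: a phenyl ring with a fluorine para to the bond between the two rings. Both molecules are neutral.

Electronic energies in the gas phase are used throughout; by reaction energy is meant the difference between the reactant and the product, each at its lowest located minimum; the two levels differ in how the energy is computed, not in the structures: the geometries are those of B3LYP-D3(BJ)/def2-SVP. For this step the calculation gives a reaction energy of -11.2 kcal/mol at M06-2X/def2-TZVP and of -12.3 kcal/mol at ωB97M-V/def2-TZVP: the reaction energy shifts by -1.1 kcal/mol. Among the 253 steps counted for this class, the shift has its median at -1.2 kcal/mol; -1.5 kcal/mol to -1.1 kcal/mol holds eight of ten; among those counted, this step lies at the upper end of that span. Given a further step of the class, the reaction energy at ωB97M-V/def2-TZVP is estimated as the one at M06-2X/def2-TZVP less 1.2 kcal/mol, allowing 0.3 kcal/mol, that span's farthest reach from its median; the margin is on the shift between the two levels alone, not on how accurate either level is. Applied to this step, the rule turns -11.2 kcal/mol into -12.4 kcal/mol (less 1.2 kcal/mol), against -12.3 kcal/mol at ωB97M-V/def2-TZVP; the two values lie 0.1 kcal/mol apart, inside the margin; without the median shift the two values lie 1.1 kcal/mol apart.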